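Notes to self on this one, structures in front of me: `O=[C:3]1[C@H:10]2[CH:2]=[C:5](C(F)(F)F)[C@@H:4]([O:9]1)[C:1](C(F)F)=[CH:6]2>>O=[C:3]=[O:9].FC(F)[c:1]1[cH:4][c:5](C(F)(F)F)[cH:2][cH:10][cH:6]1`.

Groups at the reacting atoms. C4 carries one hydrogen and O9, and both of its carbon neighbours bear a fluorinated group: the trifluoromethyl group stands on C5 and the difluoromethyl group on C1. C10, the other ring-junction carbon, carries one hydrogen and C3, and its carbon neighbours C2 and C6 each bear one hydrogen. All the fluorine sits on the C4 side of the skeleton, and the C10 side has hydrogens alone. C3 is the carbonyl carbon, with its own doubly bonded oxygen, and O9 links it to C4.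

The step drawn here, read from left to right, is a retro-Diels-Alder loss of carbon dioxide from the bicyclic adduct of a 2-pyrone and an alkyne.

Now the connectivity of `O=[C:3]1[O:9][C@H:4]2[C:1](C(F)F)=[CH:6][C@@H:10]1[CH:2]=[C:5]2C(F)(F)F`. Three bridges of two atoms each run between C4 and C10: C5 and C2, C1 and C6, O9 and C3. The atoms C10, C2, C5, C4, C1 and C6 make up a six-membered carbon ring, with C2-C5 and C6-C1 drawn as double bonds. The third bridge spans that ring from C4 to C10.

Two bonds break in this step: C10-C3 breaks and C4-O9 breaks. These are the two links that tie the O9-C3 bridge to the carbon ring, and the drawing has no new bond between atoms that were apart. The bridge leaves as `O=[C:3]=[O:9]`, and O9-C3 rises to a double bond, beside the carbonyl that C3 started with. What stays is `FC(F)[c:1]1[cH:6][cH:10][cH:2][c:5](C(F)(F)F)[cH:4]1`: the same six carbons, now drawn as a benzene ring. Every substituent remains on the atom it started on, with C4 and its hydrogen between C1 and C5, and C10 with its hydrogen opposite C4 in the ring. The two bonds to watch along the path are C10-C3 and C4-O9.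

Counted from the minimum at the reactant end of the path, the energies are electronic, at B3LYP-D3(BJ)/def2-SVP in the gas phase; how far a bond has come is measured by the share made of its change in Wiberg bond order from end to end of the path. 15.5 kcal/mol up to the saddle point, -53.6 kcal/mol from end to end of the path. At the saddle point C10-C3 measures 1.79 Å (bond order 0.61) and C4-O9 measures 1.89 Å (bond order 0.47). On the mean the two breaking bonds have come 40% of their way at the saddle point; the 372 steps of its class computed alike show a median of 39%, eight of ten between 36% and 41%: this step lies at the upper edge of that span, within a point of its end. Up to a reaction energy of -53.4 kcal/mol, their median, these steps make up the more downhill half, with saddle points at a median of 39%; the other half at 39%: within a point of each other: in this class the two halves do not part; this step is of the more downhill half. Beside two other classes computed alike, from the most downhill on, each with its median reaction energy and the median of how far the bonds have come at its saddle points: this step's class, 372 steps: -53.4 kcal/mol, 39%; a 6 pi electrocyclic ring closure, 176 steps: -22.7 kcal/mol, 40%; a loss of dihydrogen from a five-membered ring (a 1,4-elimination across the ring), 189 steps: +10.5 kcal/mol, 47%. Over the steps of this step's class the bond in C10-C3's place is the further along at the saddle point in 0 of every 100, the one in C4-O9's place in 83; in 17 the two are level or no call can be made; in this step C4-O9 is the further along. Eight of ten or more of the steps of this step's class keep within 3 points of its median; allow for as much on a next step of the class.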